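Looking at `O=[c:5]1[o:4][c:3](-c2cccc(Oc3ccccc3)c2)[n:7][s:8]1>>O=[C:5]=[O:4].c1ccc(Oc2cccc([C:3]#[N+:7][S-:8])c2)cc1`, what has to happen to C3-O4, S8-C5, C3-N7 and C5-O4, and how far apart do two kinds of calculation put the barrier of this step?

The step drawn here, read from left to right, is a loss of carbon dioxide from a 1,3,4-oxathiazol-2-one to a nitrile sulfide.

Let us go through it slowly, one molecule at a time. The reactant holds a five-membered ring of O4, C3, N7, S8 and C5, and the two bonds that break, C3-O4 and S8-C5, both belong to that ring. Read around it atom by atom. C5 bears an exocyclic carbonyl oxygen and is bonded to O4 on one side and to S8 on the other. O4 links C5 to C3. C3 is bonded to O4 and N7 inside the ring, and outside the ring it bears a benzene ring. That benzene ring carries a phenoxy group in the meta position relative to C3, and no bond of the aryl part or the phenoxy group changes. N7 is bonded to C3 and to S8, and the nitrogen-sulfur bond stands on both sides of the arrow.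

No bond forms between atoms that were apart. As C3-O4 breaks, O4 stays on C5; as S8-C5 breaks, S8 stays on N7. The ring is gone, and two molecules stand in its place. On the right, C5-O4 has risen to a double bond, and C5 bears two double bonds to oxygen in carbon dioxide. In the other product C3-N7 has risen to a triple bond, C3 keeps its aryl group, N7 carries a formal positive charge, and S8, now terminal, carries a formal negative charge.

Geometries from B3LYP-D3(BJ)/def2-SVP; on them electronic energies in the gas phase, barriers from the reactant at its lowest located minimum.

From B3LYP-D3(BJ)/def2-SVP to B3LYP-D3(BJ)/def2-TZVP this step's barrier goes from 33.5 kcal/mol to 32.9 kcal/mol: by -0.6 kcal/mol.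

That move has a median of -0.6 kcal/mol in its class (170 steps computed alike) and runs from -1.0 kcal/mol to -0.3 kcal/mol in eight of ten: this step lies inside that span.

In eight of ten or more of these steps the class's median, added to the barrier at B3LYP-D3(BJ)/def2-SVP, gave the barrier at B3LYP-D3(BJ)/def2-TZVP to within 0.4 kcal/mol: on a next step of the class computed alike allow for that much.

For this step too the sum came within the allowance: 32.9 kcal/mol, 0.0 kcal/mol from its barrier at B3LYP-D3(BJ)/def2-TZVP; with nothing added the two barriers lie 0.6 kcal/mol apart; this step is itself among the 170 steps counted. On the same geometries the more reliable ωB97M-V/def2-TZVP gives this step a barrier of 41.1 kcal/mol.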